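Which bonds have to be made and broken, atom by atom, in `Cl[C:8]#[N+:1][O-:7].COC[C:9](C(F)F)=[O:2]>>COC[C@@:9]1(C(F)F)[O:7][N:1]=[C:8](Cl)[O:2]1`?

As drawn, from left to right, this step is a 1,3-dipolar cycloaddition of a nitrile oxide to a carbonyl group.

What does each molecule bring? The nitrile oxide `[O-:7][N+:1]#[C:8]Cl` has chlorine on C8, a triple bond from C8 to N1, and O7 on N1, with a formal plus charge on N1 and a formal minus charge on O7. The ketone `COC[C:9](=[O:2])C(F)F` has its carbonyl group at O2-C9, and C9 bears a methoxymethyl group and a difluoromethyl group.

Which bonds change? Two bonds form: C8-O2 joins the carbon of the nitrile oxide to the carbonyl oxygen, and O7-C9 joins the oxygen of the nitrile oxide to the carbonyl carbon. No bond is lost outright. C8-N1 drops to a double bond, and O2-C9 drops to a single bond.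

What is new in the product? The product `COC[C@@:9]1(C(F)F)[O:7][N:1]=[C:8](Cl)[O:2]1` holds a five-membered ring closed by those two new bonds, with chlorine on C8, both side groups on C9, now a stereocentre as drawn, and no formal charge on N1 or O7.

In this class two molecules meet at the saddle point; its barriers here are measured from the separated molecules, at B3LYP-D3(BJ)/def2-SVP, gas phase, on that level's own geometries and harmonic frequencies.

Zero-point energy is what a molecule's vibrations keep at absolute zero; a barrier takes in its change from starting point to saddle point.

+1.0 kcal/mol: that is the correction of this step, whose barrier is 4.1 kcal/mol in electronic energy and 5.1 kcal/mol with zero-point energy.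

In the 69 steps counted for this class the median correction is +1.0 kcal/mol, four in five from +0.7 kcal/mol to +1.7 kcal/mol; this step's correction lies inside that range.

An estimate for a further step of the class: its electronic barrier and 1.0 kcal/mol on top, give or take 0.7 kcal/mol; at least four counted steps in five bear that out.

Here: 5.1 kcal/mol by the sum, 5.1 kcal/mol by the calculation: 0.0 kcal/mol apart, inside the margin.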